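`O=C1CC[N+:7](=[CH2:2])[N-:8]1.C[C:4]#[C:6]C(F)(F)F>>C[C:4]1=[C:6](C(F)(F)F)[N:8]2C(=O)CC[N:7]2[CH2:2]1`

`O=C1CC[N+:7](=[CH2:2])[N-:8]1.CC[C:6]#[C:4]C>>CC[C:6]1=[C:4](C)[CH2:2][N:7]2CCC(=O)[N:8]21`

Taken from left to right as drawn, each of the two reactions is a 1,3-dipolar cycloaddition of an azomethine imine to an alkyne.

A single group separates the two reactions: the trifluoromethyl member carries a trifluoromethyl group on C6 of its alkyne, and the ethyl member carries an ethyl group there. The left-hand side of each reaction holds two molecules. One is the azomethine imine common to both members, a five-membered ring with a carbonyl group, in which N7 bears the positive formal charge and is double-bonded to the methylene end C2, while N8 bears the negative formal charge. The other is the alkyne, with its triple bond between C4 and C6 and a methyl group on C4. The right-hand side of each reaction holds one molecule without formal charges, made of two five-membered rings that share the nitrogen-nitrogen bond. Two bonds form, C2-C4 and N8-C6. C2-N7 drops to a single bond, and C4-C6 drops to a double bond. The varied group stands directly on C6, an atom whose bonds change, on both sides of the reaction. On the left-hand side C6 is an end of the triple bond; on the right-hand side it is a ring atom bonded to N8.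

Which member has the lower, that is the more negative, reaction energy is said only for differences above 1.0 kcal/mol; either member's reaction energy is a difference between the separate, relaxed molecules of the two sides: right-hand side less left-hand side; the four reaction energies are electronic energies, computed for the gas phase; reactants and products keep the structures optimised at B3LYP-D3(BJ)/def2-SVP, at whichever level their energy is computed.

At M06-2X/def2-TZVP, -52.9 kcal/mol is computed as the reaction energy of the trifluoromethyl member, -54.9 kcal/mol as that of the ethyl member, so that the ethyl member lies 2.0 kcal/mol lower.

At ωB97M-V/def2-TZVP the reaction energy of the trifluoromethyl member is -56.6 kcal/mol and that of the ethyl member -58.9 kcal/mol: the ethyl member is lower in reaction energy by 2.3 kcal/mol.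

On paper, the ethyl member's reaction forwards and the trifluoromethyl member's backwards add up to an exchange, whose energy is the ethyl member's reaction energy less the trifluoromethyl member's.

Putting ωB97M-V/def2-TZVP in place of M06-2X/def2-TZVP shifts the trifluoromethyl member's reaction energy by -3.7 kcal/mol and the ethyl member's by -4.0 kcal/mol; with its sign, the difference is -2.0 kcal/mol before and -2.3 kcal/mol after the change, 0.3 kcal/mol apart.

For 263 counted pairs from 257 reactions of the class, 0.3 kcal/mol is the median size of a difference's change, 3.2 kcal/mol that of a reaction energy's shift; in eight pairs out of ten the change is 0.6 kcal/mol or less; ranking is possible at M06-2X/def2-TZVP for 212 pairs: at ωB97M-V/def2-TZVP the ranking comes out the same in 202, opposite in none, too close to call in 10; the pairs counted for the class include this pair.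

For a pair of the class that was not counted, take the difference as it stands at M06-2X/def2-TZVP and use that value at ωB97M-V/def2-TZVP: eight pairs out of ten stay within 0.6 kcal/mol; the lower member stays the lower in 202 of 212 pairs that can be ranked; single reaction energies are shifted at least twice as much, 3.2 kcal/mol against 0.3 kcal/mol in the median; what is measured is the change of level, not the error of either level.

Carried over unchanged, this pair's difference would be off by 0.3 kcal/mol, within the 0.6 kcal/mol allowed; at M06-2X/def2-TZVP as at ωB97M-V/def2-TZVP, the lower reaction energy belongs to the ethyl member.

How often such an estimate holds was counted on some computed cases of the class; for further cases it may hold less often.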